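`COC(=O)[c:2]1o[cH:9][cH:1][cH:7]1.CCOC[CH:8]=[O:5]`

C2-C8 and C9-O5 are the two bonds we have to make in `COC(=O)[c:2]1o[cH:9][cH:1][cH:7]1.CCOC[CH:8]=[O:5]>>CCOC[C@H:8]1[C@@:2]2(C(=O)OC)O[C@H:9]([CH:1]=[CH:7]2)[O:5]1`. Let us read the board slowly. C2 is the ring carbon that carries the ester group, and it is bonded to the ring oxygen; C9 stands on the other side of that oxygen. C8 is the aldehyde carbon, which carries the ethoxymethyl chain, and O5 is its oxygen. C8-O5 drops to a single bond. In the five-membered ring, C2-C7 drops to a single bond, C1-C9 drops to a single bond, and C7-C1 rises to a double bond. The product keeps the ester group on C2 and the chain on C8, and the ring oxygen now bridges C2 and C9. The step drawn here, read from left to right, is a hetero-Diels-Alder reaction of a diene with a heterodienophile.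

We take the saddle point and the minima on both sides as optimised at B3LYP-D3(BJ)/def2-SVP, and every other level we name is a single point on those geometries. At the saddle point the reacting atoms form a ring of six atoms, and its shape is exo. What does the climb from the separated molecules come to? How far does that number differ from level to level? Does the reaction energy keep one sign across the levels? Here the level is B3LYP-D3(BJ)/def2-SVP in the gas phase, energies are told in electronic energy and a barrier is measured from the separated molecules, save where something else is named.

Let us take the shifts in turn, one name of a functional after another, and within a name one basis set after another. Going from B3LYP-D3(BJ)/def2-SVP to B3LYP-D3(BJ)/def2-TZVP//B3LYP-D3(BJ)/def2-SVP, in electronic energy in the gas phase, raises the barrier, counted from the separated molecules, by 6.4 kcal/mol. Next on our row, going from B3LYP-D3(BJ)/def2-SVP to M06-2X/6-31G(d)//B3LYP-D3(BJ)/def2-SVP, in electronic energy in the gas phase, lowers the barrier, counted from the separated molecules, by 1.6 kcal/mol. Keeping that name and changing the basis set, going from B3LYP-D3(BJ)/def2-SVP to M06-2X/def2-TZVP//B3LYP-D3(BJ)/def2-SVP, in electronic energy in the gas phase, raises the barrier, counted from the separated molecules, by 3.3 kcal/mol. Then we write, going from B3LYP-D3(BJ)/def2-SVP to PBE0-D3(BJ)/def2-SVP//B3LYP-D3(BJ)/def2-SVP, in electronic energy in the gas phase, lowers the barrier, counted from the separated molecules, by 3.5 kcal/mol. The row closes like this: going from B3LYP-D3(BJ)/def2-SVP to ωB97X-D/def2-TZVP//B3LYP-D3(BJ)/def2-SVP, in electronic energy in the gas phase, raises the barrier, counted from the separated molecules, by 6.6 kcal/mol.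

Now we write the barriers themselves beside those shifts, in the same row of levels. On the geometries optimised at B3LYP-D3(BJ)/def2-SVP, the saddle point's and those of the minima on both sides, the barrier in electronic energy above the separated molecules in the gas phase comes to 20.2 kcal/mol at B3LYP-D3(BJ)/def2-SVP, 26.6 kcal/mol at B3LYP-D3(BJ)/def2-TZVP, 18.6 kcal/mol at M06-2X/6-31G(d), 23.5 kcal/mol at M06-2X/def2-TZVP, 16.7 kcal/mol at PBE0-D3(BJ)/def2-SVP and 26.8 kcal/mol at ωB97X-D/def2-TZVP.

Last on the board stand the two sides of the step, the bridged product against the two starting molecules. We open this row with a reaction energy that comes to 4.3 kcal/mol in electronic energy between the separate, relaxed molecules of the two sides at B3LYP-D3(BJ)/def2-SVP in the gas phase. Beside it we write a reaction energy that comes to 11.5 kcal/mol in electronic energy between the separate, relaxed molecules of the two sides at B3LYP-D3(BJ)/def2-TZVP//B3LYP-D3(BJ)/def2-SVP in the gas phase. The third entry is a reaction energy that comes to -3.2 kcal/mol in electronic energy between the separate, relaxed molecules of the two sides at M06-2X/6-31G(d)//B3LYP-D3(BJ)/def2-SVP in the gas phase. The fourth entry is a reaction energy that comes to 2.9 kcal/mol in electronic energy between the separate, relaxed molecules of the two sides at M06-2X/def2-TZVP//B3LYP-D3(BJ)/def2-SVP in the gas phase. The fifth entry is a reaction energy that comes to -2.8 kcal/mol in electronic energy between the separate, relaxed molecules of the two sides at PBE0-D3(BJ)/def2-SVP//B3LYP-D3(BJ)/def2-SVP in the gas phase. The row closes with a reaction energy that comes to 6.3 kcal/mol in electronic energy between the separate, relaxed molecules of the two sides at ωB97X-D/def2-TZVP//B3LYP-D3(BJ)/def2-SVP in the gas phase.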